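`N#CC/[CH:8]=[CH:9]/[CH2:4][B:2](Cl)Cl>>N#CC[C@H:8]([CH:9]=[CH2:4])[B:2](Cl)Cl`

`Cl[B:2](Cl)[CH2:4]/[CH:9]=[CH:8]/C1CCCC1>>Cl[B:2](Cl)[C@H:8](C1CCCC1)[CH:9]=[CH2:4]`

The two reactions drawn here belong to one class: read from left to right, each is a 1,3-borotropic shift of an allylboron compound.

One change separates the two structures: the group on C8 is a cyanomethyl group in the cyanomethyl member and a cyclopentyl group in the cyclopentyl member. Note for later: this group stands directly on C8, a reacting atom. In the cyanomethyl member, a methylene carbon links C8 to the cyano group. In the cyclopentyl member, a ring carbon is bonded straight to C8. That ring has five carbons and no double bond.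

The rest of each reactant is the same. B2 carries two chlorine atoms and sits on C4, a methylene carbon. C4 is bonded to C9, and C9 and C8 share a trans double bond. In both members, B2-C8 forms and B2-C4 breaks. In the same step, C9-C8 drops to a single bond and C4-C9 rises to a double bond.

Each product is a dichloroborane with C8 as a stereocentre. C8 now bears one hydrogen, B2, the varied group and a vinyl group made up of C9 and a methylene end, C4.

The numbers compared are electronic energies at B3LYP-D3(BJ)/def2-SVP; no structure is optimised anew in the solvent model: the geometries are the gas-phase ones; which barrier is the lower is said only for gaps over 1.0 kcal/mol; the two barriers have the same kind of zero: the reactant at its lowest located minimum.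

In the gas phase the calculation gives 24.7 kcal/mol for the cyanomethyl member and 23.3 kcal/mol for the cyclopentyl member; between the two lies a gap of 1.4 kcal/mol, the cyclopentyl member being the lower.

In a conductor-like polarizable continuum model of acetonitrile one finds a barrier of 22.1 kcal/mol for the cyanomethyl member and of 20.1 kcal/mol for the cyclopentyl member, a gap of 2.0 kcal/mol with the cyclopentyl member as the lower.

The cyanomethyl member's barrier moves by -2.6 kcal/mol from the gas phase to the conductor-like model of acetonitrile, the cyclopentyl member's by -3.2 kcal/mol: the gap (the cyclopentyl member's barrier less the cyanomethyl member's) goes from -1.4 kcal/mol to -2.0 kcal/mol and so moves by 0.6 kcal/mol.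

With 130 pairs of 95 reactions of this class counted, barriers move by 2.6 kcal/mol in the median, gaps by 0.3 kcal/mol, each taken without its sign; in eight of ten pairs the gap moves by 0.5 kcal/mol at most; of the 88 pairs whose gap is called in the gas phase, the order in the conductor-like model of acetonitrile is the same in 82, the reverse in none and too close to call in 6; the count takes in this pair too.

If a further pair of this class is in question, the gap in the conductor-like model of acetonitrile is estimated as the gap in the gas phase, plus or minus 0.5 kcal/mol in eight cases of ten; against a gap's 0.3 kcal/mol, a barrier's own median move is 2.6 kcal/mol: twice as much or more; these numbers are on the change of medium alone, not on how true the continuum model is.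

The gap of this pair moves by 0.6 kcal/mol, which lies beyond the 0.5 kcal/mol that covers eight cases of ten; the pair's order holds: the cyclopentyl member has the lower barrier in the gas phase and in the conductor-like model of acetonitrile.

How often such an estimate holds was counted on some computed cases of the class; for further cases it may hold less often.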